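Which bonds are made and broken in `c1cc([C:3]2=[CH:4][C@@H:9]3O[C@H:8]2[CH:7]=[CH:6]3)co1>>o1[cH:8][cH:7][cH:6][cH:9]1.c1cc([C:3]#[CH:4])co1`?

Two bonds have to break, C8-C3 and C9-C4, and both belong to the six-membered carbon ring of the molecule on the left.

As drawn, from left to right, this step is a retro-Diels-Alder loss of an alkyne from a 7-oxanorbornadiene to a furan.

On the left stands `[CH:6]1=[CH:7][C@@H:8]2O[C@H:9]1[CH:4]=[C:3]2c1ccoc1`, a bicycle: its six-membered ring runs through C3, C4, C9, C6, C7 and C8, an oxygen bridges C8 and C9, and the ring holds two carbon-carbon double bonds, C4-C3 and C7-C6. The right-hand side holds two molecules. The first, `[cH:6]1[cH:7][cH:8]o[cH:9]1`, is furan, a five-membered ring of the oxygen with C8, C7, C6 and C9. The second, `[CH:4]#[C:3]c1ccoc1`, is a terminal alkyne with its triple bond between C3 and C4. No pair of atoms gains a bond that it lacked on the left; what is made is extra bond order between atoms already joined. In the new ring, C8-C7 rises to a double bond, as does C6-C9, while C7-C6 drops to a single bond. In the alkyne, C4-C3 rises to a triple bond. As for what sits at the reacting atoms, C3 carries a furan ring, joined through a beta carbon of that ring, C4 carries one hydrogen, and C8 and C9 carry one hydrogen each.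

A reaction energy here is the product side's energy less the reactant side's, taken between the separate, relaxed molecules of the two sides; the class is one in which one molecule becomes two; the level is B3LYP-D3(BJ)/def2-SVP in the gas phase, for geometries and harmonic frequencies too; 298.15 K, every species an ideal gas at 1 atm. The electronic reaction energy of this step, 12.5 kcal/mol, becomes -3.7 kcal/mol in free energy: the correction amounts to -16.2 kcal/mol. One molecule ends as two, so vibration has turned into free motion: the entropy term alone comes to -13.8 kcal/mol; beside the entropy term stands -2.4 kcal/mol of zero-point energy and thermal enthalpy. Whatever the class, over 8,144 computed steps in which one molecule becomes two, the largest with 24 non-hydrogen atoms, the correction has a median of -15.1 kcal/mol, and four in five lie between -17.1 kcal/mol and -13.3 kcal/mol; for a step whose class is not counted, that gives: electronic reaction energy less 15.1 kcal/mol, margin 2.0 kcal/mol. That margin comes from the steps counted, most of which lose a small molecule, and does not hold for every class: many steps that split a molecule take off about 18 kcal/mol. Among 242 counted steps of this class the median correction is -15.6 kcal/mol; -17.3 kcal/mol to -14.8 kcal/mol holds four in five; this step's own correction lies inside that range. The finer rule puts the reaction energy in free energy of a further step of the class at its electronic reaction energy less 15.6 kcal/mol, margin 1.7 kcal/mol (how far that range reaches from its median); the margins told here describe the correction's spread, not the reaction energy's accuracy. The coarser rule, worked on this step, gives -2.6 kcal/mol where the calculation has -3.7 kcal/mol: 1.1 kcal/mol apart, inside the coarser rule's margin of 2.0 kcal/mol. By the class's median, 12.5 kcal/mol less 15.6 kcal/mol, the estimate for this step is -3.1 kcal/mol: a gap of 0.6 kcal/mol to the computed -3.7 kcal/mol, inside the class's margin of 1.7 kcal/mol; here the class's rule comes nearer.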